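`COC(=O)C[C:1](=[O:5])[SiH:2](C)C`

How do Si2-O5 and Si2-C1 change in `COC(=O)C[C:1](=[O:5])[SiH:2](C)C>>COC(=O)C[C:1][O:5][SiH:2](C)C`, and what barrier does that change take? The step drawn here, read from left to right, is a 1,2-shift of silicon from carbon to oxygen in an acylsilane. Let us go through it atom by atom. Si2-O5 forms and Si2-C1 breaks: Si2 passes from C1 to O5, the oxygen of the carbonyl group at C1. In the reactant, C1 is a carbonyl carbon with three partners: O5 through a double bond, Si2 through a single bond, and a methylene carbon. That methylene carbon links C1 to a methyl ester group. Si2 bears one hydrogen and two methyl groups besides C1, which gives it four bonds as drawn. O5 has C1 as its sole partner in the reactant. In the product, O5 stands between C1 and Si2, with a single bond to each. C1-O5 drops to a single bond. C1 has two bonds as drawn, one to O5 and one to the methylene carbon, and it bears no hydrogen: it is a carbene carbon. No atom in either drawing carries a formal charge. The level is B3LYP-D3(BJ)/def2-SVP throughout, and the kind of energy is electronic; the zero of every barrier is the reactant at its lowest located minimum; no structure was relaxed in a solvent model: each such model acts on the gas-phase geometries as they are. This step has a barrier of 38.8 kcal/mol in the gas phase and one of 38.9 kcal/mol in a conductor-like polarizable continuum model of toluene; that makes a shift of +0.1 kcal/mol. In the class as counted, 105 steps, the shifts centre on a median of +0.5 kcal/mol, with eight of ten inside +0.1 kcal/mol to +0.9 kcal/mol; this step belongs to those counted and lies at the lower edge of that span. Should a further step of the class come up, the barrier in the conductor-like model of toluene is estimated as the one in the gas phase plus 0.5 kcal/mol, plus or minus 0.4 kcal/mol (so far does the span reach from its median); the margin speaks of the shift alone and leaves open whether the continuum model is right; more than half of the median shift is margin here (0.4 kcal/mol of 0.5 kcal/mol): the direction carries to a further step, the size much less so. For the step at hand, 38.8 kcal/mol plus 0.5 kcal/mol gives 39.3 kcal/mol; computed in the conductor-like model of toluene, the barrier is 38.9 kcal/mol, a distance of 0.4 kcal/mol, inside the margin; had nothing been added, only 0.1 kcal/mol would lie between the two: this step is served better without the rule. With the geometries unchanged, a better level, ωB97M-V/def2-TZVP, gives this step a gas-phase barrier of 31.5 kcal/mol.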